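`CC(C)(C)[CH:6]=[N+:5]=[N-:4].FC(F)[C:9]#[CH:2]`

In the ring of five atoms C6, N5, N4, C9 and C2, which bonds are new and which change in the step drawn here? The step is `CC(C)(C)[CH:6]=[N+:5]=[N-:4].FC(F)[C:9]#[CH:2]>>CC(C)(C)[C@H:6]1[N:5]=[N:4][C:9](C(F)F)=[CH:2]1`. As drawn, from left to right, this step is a 1,3-dipolar cycloaddition of a diazo compound to an alkyne.

The left side holds two separate molecules. The first, `CC(C)(C)[CH:6]=[N+:5]=[N-:4]`, is the diazo compound: in its chain of C6, N5 and N4, a positive formal charge stands on N5 and a negative one on N4, and C6 bears a tert-butyl group and one hydrogen. The second, `[CH:2]#[C:9]C(F)F`, is the alkyne, with C2 and C9 joined by a triple bond; C2 is its terminal carbon and bears one hydrogen, and C9 bears a difluoromethyl group. The right side holds one molecule, `CC(C)(C)[C@@H:6]1[CH:2]=[C:9](C(F)F)[N:4]=[N:5]1`, a neutral five-membered ring with no formal charges. Two bonds form: C6-C2 joins the carbon bearing the tert-butyl group to the terminal alkyne carbon, and N4-C9 joins the end nitrogen to the carbon bearing the difluoromethyl group. C6-N5 drops to a single bond. C2-C9, triple on the left, is a double bond on the right. No bond is lost outright. C6 is a stereocentre in the product, drawn as one configuration.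

The geometries, the harmonic frequencies and the energies all come from one level, B3LYP-D3(BJ)/def2-SVP in the gas phase; throughout this class two molecules become one; both reaction energies are taken between the separate, relaxed molecules of the two sides, the reactant side's energy being taken off the product side's; 298.15 K, every species an ideal gas at 1 atm. In electronic energy the reaction energy is -61.2 kcal/mol, in free energy -42.6 kcal/mol: this step's correction comes to +18.6 kcal/mol. By itself the entropy term is +15.1 kcal/mol: of two molecules' translation and rotation only one molecule's is left in the product; the remaining +3.5 kcal/mol of the correction comes from zero-point energy and thermal enthalpy. Across all classes, over 22,021 computed steps in which two molecules become one (none larger than 28 non-hydrogen atoms), the corrections centre on a median of +18.1 kcal/mol, with four in five between +16.1 kcal/mol and +19.7 kcal/mol; so a step of no known class is estimated by its electronic reaction energy plus 18.1 kcal/mol, with 2.0 kcal/mol as the margin. The margin is too narrow for some kinds of joining, though, whose correction is only about 15 kcal/mol. Within the class, over 479 counted steps, the correction has its median at +17.6 kcal/mol; +15.8 kcal/mol to +19.3 kcal/mol holds four of five; this step's own correction lies inside that range. With the class known, add 17.6 kcal/mol to a further step's electronic reaction energy to get the one in free energy, with a margin of 1.8 kcal/mol, that range's farthest reach from its median; a margin here is on the correction alone, not on the reaction energy's own accuracy. On this step, by the count of molecules alone, -61.2 kcal/mol plus 18.1 kcal/mol gives -43.1 kcal/mol, 0.5 kcal/mol from the computed -42.6 kcal/mol: inside the count's margin of 2.0 kcal/mol. With the class's median instead, -61.2 kcal/mol plus 17.6 kcal/mol makes -43.6 kcal/mol, 1.0 kcal/mol away from the computed -42.6 kcal/mol, inside the class's margin of 1.8 kcal/mol; on this step the rule by the count of molecules is the closer of the two.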